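Two bonds have to be dealt with in `C/[N:9]=[C:7](\c1ccccc1Cl)[O:2][c:6]1ccccc1>>C[N:9]([C:7](c1ccccc1Cl)=[O:2])[c:6]1ccccc1`: C6-N9 has to be made and C6-O2 has to be broken. The step drawn here, read from left to right, is a Chapman rearrangement. The reactant is an imidate, a single open-chain molecule, and the product is an amide built from the same atoms, so nothing enters or leaves the step. The reacting atoms lie in a chain, C6, O2, C7, N9, each joined to the next. C6 is a ring carbon of a plain phenyl ring, whose other five ring carbons carry hydrogen alone. In the reactant this ring stands on O2, and O2 has C7 as its other neighbour. C7 carries O2 by a single bond, N9 by a double bond, and a second benzene ring. That second ring has a chlorine on the ring carbon next to the one joined to C7. N9 carries a methyl group and has C7 as its one other neighbour. The methyl group stays on N9 and the chlorinated ring stays on C7 through the whole step. No bond to the chlorine changes, neither ring opens, no new ring appears, and no bond to hydrogen changes. In the product the phenyl ring stands on N9 through the new bond C6-N9. O2 has lost C6 and is now a carbonyl oxygen, as O2-C7 rises to a double bond. C7-N9 drops to a single bond, and N9 now bears three carbons: the methyl carbon, C6 and C7. On geometries from B3LYP-D3(BJ)/def2-SVP throughout: electronic energies in the gas phase, with barriers from the reactant at its lowest located minimum. -2.5 kcal/mol: by so much this step's barrier moves from M06-2X/def2-TZVP, 44.6 kcal/mol, to ωB97M-V/def2-TZVP, 42.1 kcal/mol. For that change the class's median is -3.1 kcal/mol over 117 steps computed alike; eight of ten lie between -3.9 kcal/mol and -2.7 kcal/mol; this step lies over the upper end of that span. A next step of this class computed alike: its barrier at M06-2X/def2-TZVP plus the class's median, give or take 0.8 kcal/mol, is what to expect at ωB97M-V/def2-TZVP: it held in eight of ten or more of these steps. For this step the sum is 41.5 kcal/mol and the barrier at ωB97M-V/def2-TZVP 42.1 kcal/mol: 0.6 kcal/mol apart, within the allowance; that allowance is the span's longer side: a step can lie beyond the nearer end of the span and within the allowance; taken as it is, the barrier at M06-2X/def2-TZVP misses that at ωB97M-V/def2-TZVP by 2.5 kcal/mol; this step is one of the 117 steps counted.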